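Start with what sits on the reacting atoms in `c1coc([C:6]2(c3ncco3)[N:7]=[N:2][CH2:9][S:8]2)n1`. C6 carries two oxazole rings, each attached through the ring carbon between its oxygen and its nitrogen, and it has no hydrogen. C9 is a methylene carbon with two hydrogens. The whole step as drawn is `c1coc([C:6]2(c3ncco3)[N:7]=[N:2][CH2:9][S:8]2)n1>>c1coc([C-:6](c2ncco2)[S+:8]=[CH2:9])n1.[N:7]#[N:2]`. The step drawn here, read from left to right, is a loss of dinitrogen from a 2,5-dihydro-1,3,4-thiadiazole to a reactive thiocarbonyl ylide, which goes on to a thiirane in the Barton-Kellogg olefination.

Left side, one molecule, with no formal charges. The central ring has five members: two carbons, two nitrogens and one sulfur. Going round it, C6 is bonded to N7, N7 is double-bonded to N2, N2 is bonded to C9, C9 is bonded to S8, and S8 is bonded back to C6.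

Right side, two molecules. One is dinitrogen, `[N:7]#[N:2]`, made of N2 and N7 alone. The other is the ylide `[CH2:9]=[S+:8][C-:6](c1ncco1)c1ncco1`, an open chain of C6, S8 and C9 in which S8 bears a formal positive charge and C6 a formal negative charge.

Two bonds break: C9-N2 and N7-C6. No pair of atoms that is unbonded on the left is bonded on the right. C9-S8 rises to a double bond. N2-N7 is drawn double on the left and triple on the right. As drawn on the right, C6 has three bonds, one to S8 and one to each oxazole ring, and C9 has its two hydrogens and S8 as its only partners.

One set of geometries, optimised at B3LYP-D3(BJ)/def2-SVP, serves both levels; electronic energies in the gas phase are used throughout; each reaction energy is taken between the separate, relaxed molecules of the two sides. This step's reaction energy is -9.5 kcal/mol at B3LYP-D3(BJ)/def2-SVP and -17.8 kcal/mol at B3LYP-D3(BJ)/def2-TZVP, a shift of -8.3 kcal/mol. Among the 31 steps counted for this class, the shift has its median at -9.8 kcal/mol; -10.9 kcal/mol to -8.9 kcal/mol holds eight of ten; among those counted, this step lies over that span. Given a further step of the class, take 9.8 kcal/mol off the value at B3LYP-D3(BJ)/def2-SVP, and the result estimates its reaction energy at B3LYP-D3(BJ)/def2-TZVP; the margin is 1.1 kcal/mol, that span's farthest reach from its median; it is the shift's spread that the margin measures: how near either level comes to the true value is another matter. Worked on this step, -9.5 kcal/mol less 9.8 kcal/mol makes -19.3 kcal/mol, against -17.8 kcal/mol at B3LYP-D3(BJ)/def2-TZVP; 1.5 kcal/mol apart, outside the margin.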